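Which groups sit on or next to the reacting atoms in `C[C@@H:5]1[CH:7]=[C:2](C(=O)C(F)(F)F)[CH2:3][N:6]=[N:9]1>>C/[CH:5]=[CH:7]/[C:2](C(=O)C(F)(F)F)=[CH2:3].[N:6]#[N:9]`? As drawn, from left to right, this step is a retro-Diels-Alder loss of dinitrogen from a 3,6-dihydropyridazine to a diene.

The reactant `C[C@@H:5]1[CH:7]=[C:2](C(=O)C(F)(F)F)[CH2:3][N:6]=[N:9]1` is a ring of six atoms: C5, C7, C2, C3, N6 and N9. C5 bears a methyl group and a hydrogen, is a stereocentre as drawn, and is bonded to N9 and C7. C3 is a methylene carbon between C2 and N6. C7 bears one hydrogen and is joined to C2 by the ring's carbon-carbon double bond. C2 bears the one large substituent, a carbonyl group whose carbon carries a trifluoromethyl group. N6 and N9 are joined by a double bond and bear no substituent.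

Which bonds are lost? Two bonds break, C5-N9 and C3-N6. These are the two ring bonds that tie the nitrogen pair to carbon, and the ring opens at both.

What becomes of the nitrogen pair? N6-N9 rises to a triple bond. The pair leaves as dinitrogen.

What becomes of the four carbons? C5-C7 rises to a double bond, C2-C3 rises to a double bond, and C7-C2 drops to a single bond. The product `[CH2:3]=[C:2](/[CH:7]=[CH:5]/C)C(=O)C(F)(F)F` is an open chain with a new double bond at each end: C5 bears its methyl group and a hydrogen, C3 is a methylene end, and C2 keeps the carbonyl group. As drawn, the methyl group and C2 stand trans across C5-C7, and the stereocentre at C5 is gone.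

Gas phase, electronic energies, barriers from the reactant at its lowest located minimum; the geometries come from B3LYP-D3(BJ)/def2-SVP. This step's barrier reads 10.3 kcal/mol at M06-2X/def2-TZVP and 11.6 kcal/mol at ωB97M-V/def2-TZVP, a move by +1.3 kcal/mol. For that change the class's median is +1.1 kcal/mol over 326 steps computed alike; eight of ten lie between +0.9 kcal/mol and +1.5 kcal/mol; this step lies inside that span. In eight of ten or more of these steps the class's median, added to the barrier at M06-2X/def2-TZVP, gave the barrier at ωB97M-V/def2-TZVP to within 0.4 kcal/mol: on a next step of the class computed alike allow for that much. On this step itself 10.3 kcal/mol with the median added gives 11.4 kcal/mol, 0.2 kcal/mol from the 11.6 kcal/mol at ωB97M-V/def2-TZVP: within that allowance.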